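The bonds to be made and broken in `CC[n:4]1[n:3][c:5](-c2ccc([N+](=O)[O-])cc2)[o:2][c:6]1=O>>CC[N-:4][N+:3]#[C:5]c1ccc([N+](=O)[O-])cc1.O=[C:6]=[O:2]` are two bonds of one ring, C5-O2 and N4-C6: both break, and none forms. The reactant is a single neutral molecule built on a five-membered ring of N4, N3, C5, O2 and C6, in that order around the ring. As drawn, N3 and C5 share a double bond, O2 is the one ring oxygen, and C6 carries a carbonyl oxygen outside the ring. None of the five ring atoms bears a hydrogen. N4 holds an ethyl group, attached through its methylene carbon, and has N3 and C6 as its ring neighbours. C5 holds a phenyl ring that carries a nitro group in the para position, and has N3 and O2 as its ring neighbours. N3 and O2 bear no substituent. One molecule gives two. O2 leaves with C6 and the carbonyl oxygen as carbon dioxide, in which C6-O2 rises to a double bond. The other product is an open chain of C5, N3 and N4, with a triple bond at C5-N3, a formal positive charge on N3 and a formal negative charge on N4.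

This reaction's class has a card (the numbers of one class's reactions, counted together), which rests on 47 reactions of our own computing; each is, as drawn, a loss of carbon dioxide from a 1,3,4-oxadiazol-2(3H)-one to a nitrile imine; they all start from a 3-methyl-1,3,4-oxadiazol-2-one with an aryl or hetaryl group at position 5, a 3-ethyl-1,3,4-oxadiazol-2-one with an aryl or hetaryl group at position 5, or a 5-methyl-1,3,4-oxadiazol-2-one with an aryl or hetaryl group on nitrogen 3. The level is ωB97M-V/def2-TZVP//B3LYP-D3(BJ)/def2-SVP in the gas phase, the energies are electronic, and a barrier counts from the minimum at the reactant end of the path. The card's barriers: median 60.2 kcal/mol; eight in ten from 58.5 kcal/mol to 62.3 kcal/mol. With each member left out in turn, the median of the others misses its barrier by 1.3 kcal/mol on the mean and comes within two kcal/mol for 79% of them. Left out in its turn, this reaction is given 60.1 kcal/mol. Computed for this reaction itself, the barrier is 62.5 kcal/mol. This barrier lies over the upper end of the span in which eight of ten of the card's barriers lie. At 2.4 kcal/mol too low, the estimate's miss is larger than the card's mean error of 1.3 kcal/mol. At the saddle point, eight of ten of the card's reactions show C5-O2 at 2.28 Å to 2.48 Å; estimate 2.46 Å, calculation 2.45 Å; eight of ten of the card's reactions show N4-C6 at 1.66 Å to 1.77 Å; estimate 1.68 Å, calculation 1.68 Å.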